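`C/[N:9]=[N+:6](\C)[N-:3]c1ccccc1.FC(F)(F)[C:2]#[CH:8]>>C[N:9]1[N:6](C)[N:3](c2ccccc2)[CH:8]=[C:2]1C(F)(F)F`

`CCC[N-:3]/[N+:6](C)=[N:9]/C.FC(F)(F)[C:2]#[CH:8]>>CCC[N:3]1[N:6](C)[N:9](C)[C:2](C(F)(F)F)=[CH:8]1`

The pair shown is made of two reactions of a single class: from left to right as drawn, a 1,3-dipolar cycloaddition of an azimine to an alkyne each time.

The single change between the two structures is the group on N3: a phenyl ring in the phenyl member, a propyl chain in the propyl member. On the left-hand side of each reaction stand two molecules. One is the azimine, an open chain of three nitrogen atoms, N9, N6 and N3, with a double bond N9-N6, a formal positive charge on N6 and a formal negative charge on N3; N9 and N6 each carry a methyl group. The other is the alkyne, whose triple bond C2-C8 joins C2, bearing the trifluoromethyl group, to C8, bearing a hydrogen atom. On the right-hand side stands one molecule with no formal charges and a five-membered ring of three nitrogen atoms and two carbon atoms. Two bonds are new in both members: N9-C2 forms and N3-C8 forms, and these close the ring. N9-N6 drops to a single bond, and C2-C8 is a double bond on the right-hand side. The changed group sits directly on N3, an atom whose bonds change: on the left-hand side on the negatively charged end of the nitrogen chain, on the right-hand side on the ring nitrogen bonded to C8. The phenyl ring is attached through one of its ring carbons, the propyl chain through its end carbon.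

Both reaction energies are defined alike: the difference between the separate, relaxed molecules of the two sides, with the left-hand side subtracted; which member has the lower, that is the more negative, reaction energy is said only for differences above 1.0 kcal/mol; the structures of reactants and products were optimised once, at B3LYP-D3(BJ)/def2-SVP, and both levels use them; neither the kind of energy nor the medium changes: each number is an electronic reaction energy in the gas phase. At B3LYP-D3(BJ)/def2-SVP, -63.7 kcal/mol is computed as the reaction energy of the phenyl member, -61.7 kcal/mol as that of the propyl member: the phenyl member is lower in reaction energy by 2.0 kcal/mol. At B3LYP-D3(BJ)/def2-TZVP the reaction energy of the phenyl member is -54.6 kcal/mol and that of the propyl member -52.6 kcal/mol; the phenyl member's reaction energy is the lower of the two, by 2.0 kcal/mol. On paper, the propyl member's reaction forwards and the phenyl member's backwards add up to an exchange, whose energy is the propyl member's reaction energy less the phenyl member's. The shifts from B3LYP-D3(BJ)/def2-SVP to B3LYP-D3(BJ)/def2-TZVP are +9.1 kcal/mol (the phenyl member) and +9.1 kcal/mol (the propyl member): the difference stays at +2.0 kcal/mol, the same to the tenth. From 377 reactions of this class 570 pairs were formed and counted: 1.1 kcal/mol is the median size of a difference's change, 9.5 kcal/mol that of a reaction energy's shift; in eight pairs out of ten the change is 1.8 kcal/mol or less; 447 pairs can be ranked at B3LYP-D3(BJ)/def2-SVP, and at B3LYP-D3(BJ)/def2-TZVP the ranking is unchanged in 411, reversed in none and lost, as too close, in 36; that count includes this pair. For one more pair from the class, the difference at B3LYP-D3(BJ)/def2-SVP serves as the estimate at B3LYP-D3(BJ)/def2-TZVP, to within 1.8 kcal/mol eight times out of ten; the lower member stays the lower in 411 of 447 pairs that can be ranked; one reaction energy alone shifts by 9.5 kcal/mol in the median, at least double the 1.1 kcal/mol of a difference; the 1.8 kcal/mol reflects how the differences scatter, not how accurate either level is. In this pair the difference is the same to the tenth at both settings, within the rule's 1.8 kcal/mol; and the phenyl member keeps the lower reaction energy from B3LYP-D3(BJ)/def2-SVP to B3LYP-D3(BJ)/def2-TZVP.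

How often such an estimate holds was counted on some computed cases of the class; for further cases it may hold less often.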